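Let us start with what is drawn on the board: `O=[C:4]1[CH:3]=[C:5](Cl)[C@@H:9]1Oc1ccccc1` and `CCO[C@H:9]1[C:4](=O)[CH:3]=[C:5]1Cl`. Each is a four-membered ring with a carbonyl group on C4, a chlorine on C5 and a double bond between C3 and C5. The ring atom C9 carries a hydrogen and an oxygen, and that oxygen holds a phenyl ring in the phenoxy member and an ethyl group in the ethoxy member. That is the one change we have made. It sits right at the reacting atoms: C4-C9 breaks, and C9 is the carbon that loses this bond. Then C4-C3 rises to a double bond, C5-C9 rises to a double bond and C3-C5 drops to a single bond. The ring opens to a chain ending in a ketene: `O=C=C/C(Cl)=C/Oc1ccccc1` and `CCO/C=C(\Cl)C=C=O`.

The forecaster reasoned that a lone pair on the oxygen would stabilise the transition state by donating into the stretching C4-C9 bond. It thought the ethyl group would leave that lone pair available to the ring. It expected the phenyl ring to draw the same lone pair partly into itself, and it expected the oxygen to be a poorer donor there. The forecaster argued that the phenyl ring should also withdraw inductively. The forecaster concluded that the ethoxy member would have the lower barrier, and it guessed a size for the gap between the two.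

Energies are given in electronic energy at ωB97M-V/def2-TZVP//B3LYP-D3(BJ)/def2-SVP in the gas phase, unless something else is named, and a barrier is counted from the reactant at its lowest located minimum. The blind forecast that the ethoxy member would have the lower barrier holds: the barrier in electronic energy above the reactant at its lowest located minimum at ωB97M-V/def2-TZVP//B3LYP-D3(BJ)/def2-SVP in the gas phase for the ethoxy member, 23.2 kcal/mol, is lower than that for the phenoxy member, 24.3 kcal/mol. Read from one member to the other, the barrier in electronic energy above the reactant at its lowest located minimum at ωB97M-V/def2-TZVP//B3LYP-D3(BJ)/def2-SVP in the gas phase of the ethoxy member lies 1.1 kcal/mol below that of the phenoxy member. On the size of that gap, the blind forecast of 1.5 kcal/mol for the gap by which the ethoxy member would lie below the other, both barriers taken in electronic energy above the reactant at its lowest located minimum at ωB97M-V/def2-TZVP//B3LYP-D3(BJ)/def2-SVP in the gas phase, came out 0.4 kcal/mol too large, which counts as a hit.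

Now we look at each transition state. The changed group hangs on C9, and the bond for us to ask about is C4-C9. By bond order is meant the Wiberg bond order in the IAO basis, at B3LYP-D3(BJ)/def2-SVP. The two members are about the same in the C4-C9 distance and the share of its change in bond order that C4-C9 has made, all at the transition state. As for the place of the saddle point along the path, the transition state is central in both members.

Next we go to where the step ends, with the open chains set against their rings: the reaction energy in electronic energy between the separate, relaxed molecules of the two sides at ωB97M-V/def2-TZVP//B3LYP-D3(BJ)/def2-SVP in the gas phase for the phenoxy member, -0.8 kcal/mol, and that for the ethoxy member, -1.5 kcal/mol, are about the same. One more look at the two barriers: the barrier in electronic energy above the reactant at its lowest located minimum at B3LYP-D3(BJ)/def2-SVP in the gas phase for the phenoxy member, 19.9 kcal/mol, and that for the ethoxy member, 19.6 kcal/mol, are about the same.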